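`C[C@@H:2]1[CH:4]=[C:1](C(F)(F)F)[CH2:8][C:3]1=[O:5]>>C/[CH:2]=[CH:4]\[C:1](C(F)(F)F)=[CH2:8].[C-:3]#[O+:5]`

`C[C@@H:2]1[CH:4]=[C:1](c2ccc([N+](=O)[O-])cc2)[CH2:8][C:3]1=[O:5]>>C/[CH:2]=[CH:4]\[C:1](c1ccc([N+](=O)[O-])cc1)=[CH2:8].[C-:3]#[O+:5]`

Each of the two reactions drawn here, read from left to right, is a cheletropic loss of carbon monoxide from a cyclic ketone to a diene.

Common to the trifluoromethyl member and the 4-nitrophenyl member is a five-membered carbocyclic ring that contains a ketone, one ring double bond and a stereocentre bearing a methyl group. In the labelled drawings the ring runs C2, C4, C1, C8, C3 and back to C2. C3 is the carbonyl carbon with O5 on it, C2 carries the methyl group and one hydrogen, C4 and C1 share the ring double bond, and C8 is a methylene carbon. Both reactions break two bonds, C2-C3 and C8-C3, so C3 leaves the ring with O5. The carbon-oxygen bond C3-O5 is drawn double in the ketone and triple in the product. C2-C4 rises to a double bond, C1-C8 rises to a double bond, and C4-C1 drops to a single bond. The one change from member to member is the group on C1: a trifluoromethyl group in one, and in the other a 4-nitrophenyl group, a benzene ring with a nitro group opposite its point of attachment. C1 stays bonded to this group, to C4 and to C8 throughout. Its neighbour C8 is an atom whose bond to C3 breaks, and C3 stands two bonds away from C1. The products are carbon monoxide, made of C3 and O5, and an open-chain diene with C8 as its methylene end and the methyl group on C2 on the same side of C2-C4 as C1.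

The zero of both barriers is the reactant at its lowest located minimum; each structure is the one optimised in the gas phase, with the solvent model added by a single-point calculation; no lower barrier is named where the two lie within 1.0 kcal/mol; electronic energy and the level B3LYP-D3(BJ)/def2-SVP apply to every barrier here.

The trifluoromethyl member's barrier stands at 56.6 kcal/mol and the 4-nitrophenyl member's at 57.8 kcal/mol in the gas phase; between the two lies a gap of 1.2 kcal/mol, the trifluoromethyl member being the lower.

For the trifluoromethyl member the barrier in a conductor-like polarizable continuum model of toluene is 57.6 kcal/mol, for the 4-nitrophenyl member it is 59.2 kcal/mol: the two lie 1.6 kcal/mol apart, and the trifluoromethyl member has the lower barrier.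

The trifluoromethyl member's barrier moves by +1.0 kcal/mol from the gas phase to the conductor-like model of toluene, the 4-nitrophenyl member's by +1.4 kcal/mol; the gap, the 4-nitrophenyl member's barrier less the trifluoromethyl member's, goes from +1.2 kcal/mol to +1.6 kcal/mol: a move of 0.4 kcal/mol.

Among 320 counted pairs that 264 reactions of the class form, barriers move by 1.1 kcal/mol in the median, gaps by 0.1 kcal/mol, each taken without its sign; in eight of ten pairs the gap moves by 0.3 kcal/mol at most; of the 131 pairs with a called gap in the gas phase the order is the same in the conductor-like model of toluene for 122, the other way round for none and too close to call for 9; this pair is among those counted.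

If a further pair of this class is in question, what the gap is in the gas phase serves as the estimate in the conductor-like model of toluene, and eight of ten stay within 0.3 kcal/mol of that; against a gap's 0.1 kcal/mol, a barrier's own median move is 1.1 kcal/mol: twice as much or more; how true the continuum model is lies outside these numbers.

For this pair the gap's move is 0.4 kcal/mol: beyond the 0.3 kcal/mol that covers eight cases of ten; the trifluoromethyl member has the lower barrier in the gas phase and in the conductor-like model of toluene alike: the order holds.

How often such an estimate holds was counted on some computed cases of the class; for further cases it may hold less often.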